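`C[Si:2](C)(C)[C:5](c1ccc(F)cc1)=[O:6]`

Three groups sit on the reacting carbon C5 of the reactant: a trimethylsilyl group through Si2, a doubly bonded oxygen O6, and a benzene ring that bears a fluorine atom para to C5. Si2 carries its three methyl groups and C5; O6 carries C5 and nothing else. Si2 and O6 are each bonded to C5 and have no bond to each other. The reaction as drawn is `C[Si:2](C)(C)[C:5](c1ccc(F)cc1)=[O:6]>>C[Si:2](C)(C)[O:6][C:5]c1ccc(F)cc1`.

As drawn, from left to right, this step is a 1,2-shift of silicon from carbon to oxygen in an acylsilane.

One molecule enters and one leaves, and the two are isomers, with the same atoms on both sides and no formal charge on either. Three bonds between the labelled atoms change. Si2-O6 is a new bond. Si2-C5 breaks. C5-O6 drops to a single bond. In the product Si2 bears its three methyl groups and O6, so silicon has four bonds on both sides of the arrow, with O6 in the place of C5. O6 now bears Si2 and C5 through two single bonds, and C5 bears O6 and the ring, with no hydrogen and no third substituent: as drawn, it is a divalent carbon. The bond from C5 to the ring stands on both sides of the arrow. So do the three silicon-methyl bonds and the carbon-fluorine bond, and the ring itself is drawn alike in both structures.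

Electronic energies in the gas phase, barriers from the reactant at its lowest located minimum; both levels on geometries from B3LYP-D3(BJ)/def2-SVP. -0.4 kcal/mol: by so much this step's barrier moves from M06-2X/def2-TZVP, 28.5 kcal/mol, to ωB97M-V/def2-TZVP, 28.1 kcal/mol. The class's own record, 81 steps computed alike: a median move of -0.2 kcal/mol, eight of ten from -0.4 kcal/mol to +0.1 kcal/mol: this step lies at the lower edge of that span. Between M06-2X/def2-TZVP and ωB97M-V/def2-TZVP the class's median move is small, -0.2 kcal/mol: on a next step of this class computed alike it is the allowance that counts: 0.3 kcal/mol around the barrier at M06-2X/def2-TZVP with the median added, as in eight of ten or more of these steps. On this step itself 28.5 kcal/mol with the median added gives 28.3 kcal/mol, 0.2 kcal/mol from the 28.1 kcal/mol at ωB97M-V/def2-TZVP: within that allowance; with nothing added the two barriers lie 0.4 kcal/mol apart; this step is one of the 81 steps counted.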